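The reaction as drawn is `c1(C)c[n:8]c2c(cc(cc2N[C@@H](C)CCCN)OC)c1.[Br:9][CH2:1]C=C>>c1c(cc(N[C@@H](C)CCCN)c2[n+:8](cc(cc21)C)[CH2:1]C=C)OC.[Br-:9]`. The substrate has two fused six-membered rings, one holding a ring nitrogen, the other a methoxy group and a secondary amino group. N8 bears no hydrogen and has two ring carbons as neighbours. One of these neighbours is unsubstituted, and the next ring atom beyond it carries a methyl group. The other neighbour is a fusion carbon, directly bonded to the ring carbon that bears the secondary amino group. The side chain on that amino group has a stereocentre with a methyl group, and it carries a terminal primary amino group. In the allyl bromide, C1 is a methylene carbon bearing Br9 and a vinyl group. Of the three nitrogen atoms in the substrate, N8 is the one that bonds to C1. The drawing shows an SN2 attack on an alkyl halide by the ring nitrogen of a pyridine-type ring. N8-C1 forms and C1-Br9 breaks. In the product, N8 bears the allyl group and a formal positive charge, and Br9 is a bromide anion.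

How long are these two bonds at the transition state? The allyl bromide has C1-Br9 measuring 1.97 Å in the path's first minimum, the saddle point shows 1.95 Å for N8-C1 and 2.62 Å for C1-Br9 in the transition structure, and the product has an N8-C1 separation of 1.48 Å at the product end of the path. How far has each bond changed at the saddle point? Here Wiberg bond orders and charges are those of GFN2-xTB. The transition state carries a bond order of 0.40 for N8-C1 at the saddle point, beside a bond order of 0.39 for C1-Br9. Which partner gives electrons? The substrate has given up charge at the saddle point, and the allyl bromide has taken up charge at the transition state.

How high is the climb? The neural network potential OrbMol v2 supplied both geometries and energies. The zero is the complex of both partners, in gas-phase electronic energy, unless noted. The calculation arrives at a barrier that comes to 33.9 kcal/mol. One starting conformer lies behind the barrier. The potential was trained to match ωB97M-V/def2-TZVPD.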